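`Br[c:5]1o[cH:7][cH:1][cH:6]1.O=C[C:8](Cl)=[CH2:3]`

Six atoms carry the change: C5, C6, C1 and C7 of the furan ring in `Br[c:5]1o[cH:7][cH:1][cH:6]1`, and C3 and C8 of the alkene in `O=C[C:8](Cl)=[CH2:3]`. At the saddle point these reacting atoms form a ring of six, in an endo arrangement with the aldehyde partner s-cis. C5 bears the bromine and C7 a hydrogen; both are joined to the ring oxygen. C8 bears the chlorine and the aldehyde group, while C3 is a methylene end. Two bonds form. C5-C3 forms between the brominated carbon and the methylene end, and C7-C8 forms between the other carbon next to oxygen and the chlorinated carbon. Inside the furan, C6-C1 rises to a double bond. C5-C6 drops to a single bond, C1-C7 drops to a single bond, and in the alkene C3-C8 drops to a single bond. The result is `O=C[C@@:8]1(Cl)[C@@H:7]2O[C@@:5](Br)([CH:6]=[CH:1]2)[CH2:3]1`, in which the oxygen bridges C5 and C7.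

The saddle point and the minima on both sides were optimised once, at the level named below, and every other level is a single point on those geometries. How high is the barrier at the geometry's own level? What does each of the other levels give for the same step? As for conventions, the level is B3LYP-D3(BJ)/def2-SVP in the gas phase and the energies are given in electronic energy, unless something else is named; a barrier is counted from the separated molecules.

For the approach of the two molecules the optimisation yields a 12.3 kcal/mol barrier in electronic energy above the separated molecules at B3LYP-D3(BJ)/def2-SVP in the gas phase. The single points then supply a 20.9 kcal/mol barrier in electronic energy above the separated molecules at B3LYP/6-31G(d)//B3LYP-D3(BJ)/def2-SVP in the gas phase. Next comes a 14.1 kcal/mol barrier in electronic energy above the separated molecules at M06-2X/6-31G(d)//B3LYP-D3(BJ)/def2-SVP in the gas phase. The remaining level delivers a 19.5 kcal/mol barrier in electronic energy above the separated molecules at ωB97X-D/def2-TZVP//B3LYP-D3(BJ)/def2-SVP in the gas phase.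

How much energy separates the two sides? The geometry's own level has a reaction energy in electronic energy between the separate, relaxed molecules of the two sides at B3LYP-D3(BJ)/def2-SVP in the gas phase that comes to -10.4 kcal/mol. The same question put to the next level returns a reaction energy in electronic energy between the separate, relaxed molecules of the two sides at B3LYP/6-31G(d)//B3LYP-D3(BJ)/def2-SVP in the gas phase that comes to -3.5 kcal/mol. Then there is a reaction energy in electronic energy between the separate, relaxed molecules of the two sides at M06-2X/6-31G(d)//B3LYP-D3(BJ)/def2-SVP in the gas phase that comes to -16.7 kcal/mol. Finally the calculation finds a reaction energy in electronic energy between the separate, relaxed molecules of the two sides at ωB97X-D/def2-TZVP//B3LYP-D3(BJ)/def2-SVP in the gas phase that comes to -11.2 kcal/mol.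

By how much does each barrier differ from that of the geometry's own level? Set against B3LYP-D3(BJ)/def2-SVP, B3LYP/6-31G(d)//B3LYP-D3(BJ)/def2-SVP raises the barrier, counted from the separated molecules, by 8.6 kcal/mol, both in electronic energy in the gas phase. Set against B3LYP-D3(BJ)/def2-SVP, M06-2X/6-31G(d)//B3LYP-D3(BJ)/def2-SVP raises the barrier, counted from the separated molecules, by 1.8 kcal/mol, both in electronic energy in the gas phase. Set against B3LYP-D3(BJ)/def2-SVP, ωB97X-D/def2-TZVP//B3LYP-D3(BJ)/def2-SVP raises the barrier, counted from the separated molecules, by 7.2 kcal/mol, both in electronic energy in the gas phase.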